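The two bonds at stake in `Fc1ccc(C[S:9][O:8][CH2:4][C:7]#[CH:3])cc1>>Fc1ccc(C[S@:9]([CH:3]=[C:7]=[CH2:4])=[O:8])cc1` are C3-S9 and C4-O8. C3-S9 forms. C4-O8 breaks. As drawn, from left to right, this step is a [2,3]-sigmatropic rearrangement of a propargylic sulfenate to an allenyl sulfoxide. The reactant is an open chain with a para-fluorobenzyl group at one end. Its sulfur, S9, carries two single bonds: one to the benzylic methylene of that group and one to O8. O8 is joined in turn to C4, a methylene carbon with two hydrogens. C4 is joined to C7, and C7 shares a triple bond with C3, the terminal alkyne carbon, which carries one hydrogen. Along the chain S9, O8, C4, C7, C3, the two atoms of the new bond are four bonds apart. Three further bonds change in the same step: C7-C4 rises to a double bond, O8-S9 rises to a double bond, and C3-C7 goes from a triple to a double bond. At the saddle point, C3, C7, C4, O8 and S9 form a ring of five atoms. The benzylic carbon stays on S9 from one side of the arrow to the other, and the fluorine stays on its ring, para to the benzylic carbon. What is new in the product is an allene running through C3, C7 and C4, with S9 and one hydrogen on C3, and two hydrogens on C4. S9 now bears a double bond to O8 and is drawn with a defined configuration.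

Geometries from B3LYP-D3(BJ)/def2-SVP; on them electronic energies in the gas phase, barriers from the reactant at its lowest located minimum. At B3LYP-D3(BJ)/def2-SVP this step's barrier is 21.2 kcal/mol, at ωB97M-V/def2-TZVP 22.9 kcal/mol: a move by +1.7 kcal/mol. Over 65 steps of the class, computed alike, that change has a median of +1.4 kcal/mol; its middle eight tenths run from 0.0 kcal/mol to +2.8 kcal/mol: this step lies inside that span. In eight of ten or more of these steps the class's median, added to the barrier at B3LYP-D3(BJ)/def2-SVP, gave the barrier at ωB97M-V/def2-TZVP to within 1.4 kcal/mol: on a next step of the class computed alike allow for that much. For this step the sum is 22.6 kcal/mol and the barrier at ωB97M-V/def2-TZVP 22.9 kcal/mol: 0.3 kcal/mol apart, within the allowance; with nothing added the two barriers lie 1.7 kcal/mol apart; this step is itself among the 65 steps counted.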